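A forecaster working ahead of any calculation could see the drawn structures, the bonds that change, the level and the medium; it lacked every energy, length and bond order of the calculation. The reaction as drawn is `C/[CH:8]=[CH:5]/C#N.O=[N+]([O-])c1ccc([C:10](=[O:4])[O:9][OH:3])cc1>>C[C@H:8]1[C@H:5](C#N)[O:3]1.O=[N+]([O-])c1ccc([C:10]([OH:4])=[O:9])cc1`. The step drawn here, read from left to right, is an epoxidation of an alkene by a peracid (the Prilezhaev reaction). Partner A is `C/[CH:8]=[CH:5]/C#N`, which bears C5 and C8, and partner B is `[O:4]=[C:10]([O:9][OH:3])c1ccc([N+](=O)[O-])cc1`, which bears H3, O3, O4, O9 and C10.

The drawing itself gives a good deal. In partner A, C5 and C8 are joined by the double bond, C5 bears the cyano group, and C8 bears a methyl group. In partner B, O3 carries H3 and is bonded to O9, and O9 is bonded to C10. C10 also carries the carbonyl oxygen O4 and stands on a benzene ring, which has a nitro group at the opposite ring position. Three bonds form, C8-O3, C5-O3 and H3-O4, and two break, O3-H3 and O3-O9. In the acid on the right, O9-C10 rises to a double bond and C10-O4 drops to a single bond; in the epoxide, C5-C8 drops to a single bond. The epoxide on the right has a three-membered ring of two carbons and one oxygen. The drawing leaves three questions open: how high the barrier stands, how long the changing bonds are at the transition state, and how far the step has travelled there.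

The forecaster reasoned that the cyano group would outweigh the weak donation of the methyl group and would lower the nucleophilicity of the alkene. The barrier should therefore come out noticeably above that of a plain alkyl-substituted alkene. The forecaster expected the nitro group to make the peroxide oxygen more electrophilic and to offset part of that effect. It also thought that the departing fragment would become a better leaving group. The forecaster reasoned that the oxygen-oxygen bond would have to stretch strongly before the new carbon-oxygen bonds could form. It assumed that H3 would be carried along and would sit midway between its two oxygens. The forecaster argued that the electron-poor alkene would demand advanced bond formation on the way to the transition state. It concluded that the transition state would stand central between reactant and product.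

In the calculation, the path runs in one stage. How high is the climb? For the energies, unless something else is named, an energy here is an electronic energy at ωB97M-V/def2-TZVP on geometries from B3LYP-D3(BJ)/def2-SVP in the gas phase and a barrier is counted from the separated molecules. The geometry calculation itself yields a barrier that comes to 14.6 kcal/mol above the separated molecules, in electronic energy at B3LYP-D3(BJ)/def2-SVP in the gas phase. The 3.0 kcal/mol of electronic energy to distort partner A, the 26.2 kcal/mol of electronic energy to distort partner B and the electronic interaction energy of -14.6 kcal/mol between them add up to the barrier of 14.6 kcal/mol in electronic energy above the separated molecules at B3LYP-D3(BJ)/def2-SVP in the gas phase. The step as a whole then has a barrier that comes to 26.9 kcal/mol above the separated molecules, in electronic energy at ωB97M-V/def2-TZVP//B3LYP-D3(BJ)/def2-SVP in the gas phase. The blind forecast of 23.0 kcal/mol for the barrier in electronic energy above the separated molecules at ωB97M-V/def2-TZVP//B3LYP-D3(BJ)/def2-SVP in the gas phase lies 3.9 kcal/mol under the calculated value. Across the full reaction stands a reaction energy that comes to -47.1 kcal/mol between the separate, relaxed molecules of the two sides, in electronic energy at ωB97M-V/def2-TZVP//B3LYP-D3(BJ)/def2-SVP in the gas phase.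

The geometry of the saddle point comes next. The peroxide bond has an O3-O9 distance of 1.42 Å at the reactant end of the path and an O3-O9 distance of 1.82 Å at the transition state. The forecast of 1.88 Å for O3-O9 is 0.06 Å longer than the calculated value and counts as a hit. On the proton's side, the optimised structures have an O3-H3 distance of 0.99 Å at the reactant end of the path and an O3-H3 distance of 1.02 Å at the transition state. The contact to the carbonyl oxygen shows an H3-O4 distance of 1.61 Å. The forecast of 1.40 Å for H3-O4 is 0.21 Å shorter than the calculated value. The guess that H3 would sit midway between its two oxygens does not hold: H3 is still closer to O3. At the alkene, C5-O3 at the transition state, 2.18 Å, is longer than C8-O3, 1.91 Å. The finished ring has a C8-O3 distance of 1.44 Å at the product end of the path and a C5-O3 distance of 1.43 Å.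

What has happened to the electrons at this point? By bond order is meant the Wiberg bond order in the IAO basis, by charge the IAO charge, at B3LYP-D3(BJ)/def2-SVP. Between the two molecules, partner A has given up 0.27 e of charge at the transition state, and partner B has taken up 0.27 e of charge at the transition state. The frontier orbitals stand as follows: the gap from the HOMO of partner B to the LUMO of partner A at B3LYP-D3(BJ)/def2-SVP, 6.6 eV, is larger than the gap from the HOMO of partner A to the LUMO of partner B at B3LYP-D3(BJ)/def2-SVP, 4.3 eV. Within the peracid, the calculation has O9 with a charge of -0.15 e at the reactant end of the path and O9 with a charge of -0.33 e at the transition state.

How far has each bond come? On the peroxide bond and the nearer carbon, O3-O9 stands at 47% of its change in bond order, and C8-O3 stands at 43% of its change in bond order. At the other carbon, C5-O3 stands at 28% of its change in bond order. For the proton, H3-O4 stands at 15% of its change in bond order, and O3-H3 stands at 13% of its change in bond order. Over the whole set, the several forming and breaking bonds have made 29% of their change in bond order on average. The saddle point has a synchronicity of 0.73 at the transition state. The blind forecast that the transition state would be central does not hold: this is an early transition state.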